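`C=[C:9](/[N:6]=[O+:8]\[CH2-:4])[CH3:3]`

Five atoms carry the whole change: C3, C9, N6, O8 and C4, and at the saddle point these reacting atoms form a ring of five. The starting structure is `C=[C:9](/[N:6]=[O+:8]\[CH2-:4])[CH3:3]`. In it the methyl carbon C3 hangs on C9, C9 is bonded to N6, N6 to the positively charged O8, and O8 to the negatively charged methylene carbon C4.

What has to happen to reach `C=[C:9]=[N:6][O:8][CH2:4][CH3:3]`? The methyl group leaves one end of the chain and lands on the other. C3-C9 breaks, and C4-C3 forms. The formal charges on O8 and C4 are gone in the product as drawn, and C9, freed of its methyl group, stands between two double bonds. N6-C9 rises to a double bond, and N6-O8 drops to a single bond.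

Where do the structures along this path come from? The saddle point and the minima on both sides of it were optimised at B3LYP-D3(BJ)/def2-SVP in the gas phase, and the other levels are single points on those same structures.

How are the energies counted? Throughout, barriers are counted from the minimum at the reactant end of the path; unless something else is named they are given in electronic energy, in the gas phase, at B3LYP-D3(BJ)/def2-SVP.

How high is the climb for the methyl shift at the geometry's own level? The saddle point stands for a 33.3 kcal/mol barrier in electronic energy above the minimum at the reactant end of the path at B3LYP-D3(BJ)/def2-SVP in the gas phase.

What becomes of that number when another level evaluates the same structures? The answer from the next level is a 30.6 kcal/mol barrier in electronic energy above the minimum at the reactant end of the path at M06-2X/def2-TZVP//B3LYP-D3(BJ)/def2-SVP in the gas phase. The third level returns a 29.3 kcal/mol barrier in electronic energy above the minimum at the reactant end of the path at ωB97M-V/def2-TZVP//B3LYP-D3(BJ)/def2-SVP in the gas phase.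

And what does the step yield once the methyl group sits on C4? At the level of the geometries the calculation finds a reaction energy of -32.7 kcal/mol in electronic energy between the minima at the two ends of the path at B3LYP-D3(BJ)/def2-SVP in the gas phase. The second level has a reaction energy of -37.8 kcal/mol in electronic energy between the minima at the two ends of the path at M06-2X/def2-TZVP//B3LYP-D3(BJ)/def2-SVP in the gas phase, and the third has a reaction energy of -37.7 kcal/mol in electronic energy between the minima at the two ends of the path at ωB97M-V/def2-TZVP//B3LYP-D3(BJ)/def2-SVP in the gas phase.

How much does the barrier move against the geometry's own level? For the second level, going from B3LYP-D3(BJ)/def2-SVP to M06-2X/def2-TZVP//B3LYP-D3(BJ)/def2-SVP, in electronic energy in the gas phase, lowers the barrier, counted from the minimum at the reactant end of the path, by 2.8 kcal/mol. For the third, going from B3LYP-D3(BJ)/def2-SVP to ωB97M-V/def2-TZVP//B3LYP-D3(BJ)/def2-SVP, in electronic energy in the gas phase, lowers the barrier, counted from the minimum at the reactant end of the path, by 4.0 kcal/mol.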